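Start with what sits on the reacting atoms in `Clc1cccc([N:3]=[N+:8]=[N-:6])c1.C1C[CH:4]=[CH:2]O1>>Clc1cccc([N:3]2[N:8]=[N:6][C@H:2]3OCC[C@@H:4]23)c1`. On the left you have a chain of three nitrogens: N3 carries a benzene ring with a chlorine meta to it, N8 in the middle bears the formal plus charge, and the end atom N6 bears the formal minus charge and no substituent. Beside it stands a five-membered ring with one oxygen and one carbon-carbon double bond, C4-C2. What sits on those two carbons? C2 carries the ring oxygen, and C4 carries a ring methylene. Which bonds must change? N3-C4 and N6-C2 form, while C4-C2 drops to a single bond and N3-N8 drops to a single bond. A second five-membered ring closes, fused to the oxygen ring.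

As drawn, from left to right, this step is a 1,3-dipolar cycloaddition of an azide to an alkene.

The saddle point and the minima on both sides were optimised at B3LYP-D3(BJ)/def2-SVP, and at that saddle point the reacting atoms form a ring of five atoms. Every other level you meet today is a single point on those geometries. Two questions are open. How high is the barrier? And how far does its number differ from level to level? The setting, unless another is named: electronic energy, B3LYP-D3(BJ)/def2-SVP, the gas phase, with a barrier measured from the separated molecules.

Take the shifts before the barriers themselves, one after another. Going from B3LYP-D3(BJ)/def2-SVP to B3LYP/6-31G(d)//B3LYP-D3(BJ)/def2-SVP, in electronic energy in the gas phase, raises the barrier, counted from the separated molecules, by 6.1 kcal/mol. And the next one? Going from B3LYP-D3(BJ)/def2-SVP to B3LYP-D3(BJ)/6-31G(d)//B3LYP-D3(BJ)/def2-SVP, in electronic energy in the gas phase, lowers the barrier, counted from the separated molecules, by 2.3 kcal/mol. Now a third. Going from B3LYP-D3(BJ)/def2-SVP to PBE0-D3(BJ)/def2-SVP//B3LYP-D3(BJ)/def2-SVP, in electronic energy in the gas phase, moves the barrier, counted from the separated molecules, by 0.2 kcal/mol: the two values count as about the same. Two remain. Going from B3LYP-D3(BJ)/def2-SVP to ωB97X-D/6-311+G(d,p)//B3LYP-D3(BJ)/def2-SVP, in electronic energy in the gas phase, raises the barrier, counted from the separated molecules, by 5.0 kcal/mol. And the last? Going from B3LYP-D3(BJ)/def2-SVP to ωB97X-D/def2-TZVP//B3LYP-D3(BJ)/def2-SVP, in electronic energy in the gas phase, raises the barrier, counted from the separated molecules, by 8.2 kcal/mol.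

So what are the barriers themselves? Here they come in that order of levels, led by the geometry's own. With the saddle point and the minima on both sides kept as optimised at B3LYP-D3(BJ)/def2-SVP, the barrier in electronic energy above the separated molecules in the gas phase comes to 13.2 kcal/mol at B3LYP-D3(BJ)/def2-SVP, 19.3 kcal/mol at B3LYP/6-31G(d), 10.9 kcal/mol at B3LYP-D3(BJ)/6-31G(d), 13.4 kcal/mol at PBE0-D3(BJ)/def2-SVP, 18.2 kcal/mol at ωB97X-D/6-311+G(d,p) and 21.4 kcal/mol at ωB97X-D/def2-TZVP.

Now look at the two ends of the step, the separate molecules on the left and the fused product on the right. What energy lies between them? For the geometry's own level, you have a -31.4 kcal/mol reaction energy at B3LYP-D3(BJ)/def2-SVP in the gas phase, in electronic energy, between the separate, relaxed molecules of the two sides. Next comes a -25.7 kcal/mol reaction energy at B3LYP/6-31G(d)//B3LYP-D3(BJ)/def2-SVP in the gas phase, in electronic energy, between the separate, relaxed molecules of the two sides, and beside it stands a -33.5 kcal/mol reaction energy at B3LYP-D3(BJ)/6-31G(d)//B3LYP-D3(BJ)/def2-SVP in the gas phase, in electronic energy, between the separate, relaxed molecules of the two sides. The calculation then gives a -38.9 kcal/mol reaction energy at PBE0-D3(BJ)/def2-SVP//B3LYP-D3(BJ)/def2-SVP in the gas phase, in electronic energy, between the separate, relaxed molecules of the two sides. The remaining two entries are a -35.0 kcal/mol reaction energy at ωB97X-D/6-311+G(d,p)//B3LYP-D3(BJ)/def2-SVP in the gas phase, in electronic energy, between the separate, relaxed molecules of the two sides and a -31.8 kcal/mol reaction energy at ωB97X-D/def2-TZVP//B3LYP-D3(BJ)/def2-SVP in the gas phase, in electronic energy, between the separate, relaxed molecules of the two sides.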